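Ring first, in this reaction: `C[Si](C)(C)/[CH:3]=[CH:8]\[CH:5]=[CH2:2].FC[CH:7]=[O:4]>>C[Si](C)(C)[C@@H:3]1[CH:8]=[CH:5][CH2:2][O:4][C@H:7]1CF`. At the saddle point the reacting atoms C3, C8, C5, C2, O4 and C7 form a ring of six atoms, and the transition state is endo.

As drawn, from left to right, this step is a hetero-Diels-Alder reaction of a diene with a heterodienophile.

Reading the drawing: C3 carries the trimethylsilyl group, and C7, the aldehyde carbon, carries the fluoromethyl group. C3-C7 forms and C2-O4 forms, so the two ends of the diene, C3 and C2, tie onto the carbon and the oxygen of the aldehyde. C8-C5 rises to a double bond. C3-C8 drops to a single bond, C5-C2 drops to a single bond, and C7-O4 drops to a single bond.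

The saddle point and the minima on both sides were optimised at B3LYP-D3(BJ)/def2-SVP, and every other level in these notes is a single point on those structures. Open questions for later me: how high is the barrier at the level of the optimisation? What does each further level give for this same saddle point, and how large is each shift? And what happens to the reaction energy, level by level?

Energies are given in electronic energy at B3LYP-D3(BJ)/def2-SVP in the gas phase and a barrier is counted from the separated molecules, unless something else is named.

Start at the level of the optimisation, where the calculation has a barrier of 16.7 kcal/mol in electronic energy above the separated molecules at B3LYP-D3(BJ)/def2-SVP in the gas phase. The whole step comes to a reaction energy of -30.7 kcal/mol in electronic energy between the separate, relaxed molecules of the two sides at B3LYP-D3(BJ)/def2-SVP in the gas phase.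

Now the single points, name by name. The first name brings a barrier of 19.2 kcal/mol in electronic energy above the separated molecules at PBE0-D3(BJ)/def2-TZVP//B3LYP-D3(BJ)/def2-SVP in the gas phase. Across the whole step there is a reaction energy of -32.3 kcal/mol in electronic energy between the separate, relaxed molecules of the two sides at PBE0-D3(BJ)/def2-TZVP//B3LYP-D3(BJ)/def2-SVP in the gas phase. Set against B3LYP-D3(BJ)/def2-SVP, PBE0-D3(BJ)/def2-TZVP//B3LYP-D3(BJ)/def2-SVP raises the barrier, counted from the separated molecules, by 2.5 kcal/mol; both barriers are in electronic energy in the gas phase.

What does the saddle point cost under the second name? On the same geometries the calculation yields a barrier of 21.2 kcal/mol in electronic energy above the separated molecules at M06-2X/6-311+G(d,p)//B3LYP-D3(BJ)/def2-SVP in the gas phase. For the step from end to end I note a reaction energy of -31.7 kcal/mol in electronic energy between the separate, relaxed molecules of the two sides at M06-2X/6-311+G(d,p)//B3LYP-D3(BJ)/def2-SVP in the gas phase. Set against B3LYP-D3(BJ)/def2-SVP, M06-2X/6-311+G(d,p)//B3LYP-D3(BJ)/def2-SVP raises the barrier, counted from the separated molecules, by 4.5 kcal/mol; both barriers are in electronic energy in the gas phase.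

The last name comes with three basis sets, so I take them one after another. The first basis set brings a barrier of 20.8 kcal/mol in electronic energy above the separated molecules at ωB97X-D/def2-SVP//B3LYP-D3(BJ)/def2-SVP in the gas phase. The two sides of the step stand at a reaction energy of -36.0 kcal/mol in electronic energy between the separate, relaxed molecules of the two sides at ωB97X-D/def2-SVP//B3LYP-D3(BJ)/def2-SVP in the gas phase. Set against B3LYP-D3(BJ)/def2-SVP, ωB97X-D/def2-SVP//B3LYP-D3(BJ)/def2-SVP raises the barrier, counted from the separated molecules, by 4.1 kcal/mol; both barriers are in electronic energy in the gas phase.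

On to the second basis set, with a barrier of 23.7 kcal/mol in electronic energy above the separated molecules at ωB97X-D/6-311+G(d,p)//B3LYP-D3(BJ)/def2-SVP in the gas phase. Its entry for the whole step is a reaction energy of -29.3 kcal/mol in electronic energy between the separate, relaxed molecules of the two sides at ωB97X-D/6-311+G(d,p)//B3LYP-D3(BJ)/def2-SVP in the gas phase. Set against B3LYP-D3(BJ)/def2-SVP, ωB97X-D/6-311+G(d,p)//B3LYP-D3(BJ)/def2-SVP raises the barrier, counted from the separated molecules, by 7.0 kcal/mol; both barriers are in electronic energy in the gas phase.

And the third basis set? On those geometries the calculation has a barrier of 25.6 kcal/mol in electronic energy above the separated molecules at ωB97X-D/def2-TZVP//B3LYP-D3(BJ)/def2-SVP in the gas phase. End to end, the step comes to a reaction energy of -28.0 kcal/mol in electronic energy between the separate, relaxed molecules of the two sides at ωB97X-D/def2-TZVP//B3LYP-D3(BJ)/def2-SVP in the gas phase. Set against B3LYP-D3(BJ)/def2-SVP, ωB97X-D/def2-TZVP//B3LYP-D3(BJ)/def2-SVP raises the barrier, counted from the separated molecules, by 8.9 kcal/mol; both barriers are in electronic energy in the gas phase.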